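Start with what sits on the reacting atoms. In `C=C[CH:2]([OH:8])[CH:4]=O`, C2 carries a vinyl group, the hydroxyl oxygen O8 with its hydrogen H8, and the formyl carbon C4. In `C[C:3](C)=[CH2:6]`, C3 carries two methyl groups and is double-bonded to the methylene end C6. Now put the two sides side by side: `C[C:3](C)=[CH2:6].C=C[CH:2]([OH:8])[CH:4]=O>>C=C[CH:2]=[O:8].C[C:3](C)([CH:4]=O)[CH3:6]`.

What do you read off that line? Two bonds form, C6-H8 and C3-C4. Two bonds break, H8-O8 and C4-C2. C2-O8 rises to a double bond, and C3-C6 drops to a single bond. So H8 moves from oxygen to carbon, and C4 moves from one carbon to another. Which groups stay where they are? The vinyl group stays on C2, the two methyl groups stay on C3, and the formyl oxygen stays on C4. On the right you therefore find `C=C[CH:2]=[O:8]`, with the vinyl group now on the carbonyl carbon C2, and `C[C:3](C)([CH3:6])[CH:4]=O`, where C3 bears the formyl carbon C4, the two methyl groups and C6, which is now a methyl group itself. Trace the loop at the transition state: H8, O8, C2, C4, C3, C6, and back to H8. The reacting atoms form a ring of six.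

Before any number, hear what a forecaster expected from the structures alone. The forecaster reasoned that the two methyl groups make C3 the nucleophilic end of the alkene (probably a mistake, since in such an alkene that end is the methylene carbon, C6), and concluded that C6 should accept the hydrogen and C3 should attack C4. The vinyl group should lower the cost of the fragmentation, since the emerging carbonyl would be conjugated. Even so, the forecaster argued that cleaving a carbon-carbon sigma bond with only a neutral alkene as partner would be demanding, so it expected a high barrier. The forecaster thought the transfer of hydrogen from oxygen to carbon the cheaper motion, so it expected C6-H8 to change ahead of C3-C4. That much bond reorganization should make the transition state late and product-like, and the forecaster pictured one concerted stage through a single saddle.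

Now let us walk along the path. What follows is electronic energy at B3LYP-D3(BJ)/def2-SVP in the gas phase wherever nothing else is named, with each barrier counted from the complex of the two partners. The bond orders are of Wiberg's kind, in the IAO basis. Keep your eye on H8 and C4, the two atoms that change partner, and on the four bonds that tie them to their old and new neighbours. 25% into the stretch of the path in which the bonds change, the electronic energy at B3LYP-D3(BJ)/def2-SVP in the gas phase stands at 35.0 kcal/mol above the complex of the two partners; C6-H8 is 1.61 Å long (bond order 0.14), C3-C4 is 2.26 Å long (0.14), H8-O8 is 1.00 Å long (0.72), C4-C2 is 1.76 Å long (0.79).

Where is the top of the climb? The transition state lies at 44% of the stretch of the path in which the bonds change. How high is it? At that saddle the calculation gives a 55.6 kcal/mol barrier in electronic energy above the complex of the two partners at B3LYP-D3(BJ)/def2-SVP in the gas phase. Alongside it comes a 65.8 kcal/mol barrier in electronic energy above the complex of the two partners at ωB97M-V/def2-TZVP//B3LYP-D3(BJ)/def2-SVP in the gas phase. As to the height, the blind forecast of 38.0 kcal/mol for the barrier in electronic energy above the complex of the two partners at B3LYP-D3(BJ)/def2-SVP in the gas phase came out 17.6 kcal/mol too low.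

How far has each bond come at the saddle? Begin with the bond that H8 is making. C6-H8 is further along than C3-C4 at the transition state. Then turn to the bond that H8 is leaving. H8-O8 and C6-H8 are about equally far along at the transition state, and at the transition state, C3-C4 is less advanced than H8-O8. One comparison remains for that bond, the one with the carbon-carbon bond that breaks. H8-O8 is further along than C4-C2 at the transition state. The blind forecast that the transition state would be late does not hold: judged by how far the bond changes have come, the transition state is central.

Do the four bonds change together, or one after the other? You can time each of them along the stretch. Take the two bonds that form. C6-H8 reaches half of its change at 41% of the stretch of the path in which the bonds change, and C3-C4 reaches half of its change at 52% of that stretch. Now take the two bonds that break. H8-O8 reaches half of its change at 39% of that stretch, and C4-C2 reaches half of its change at 45% of that stretch. On the sequence, the blind forecast that C6-H8 would change before C3-C4 along the path has the numbers leaning in its favour: they put C6-H8 ahead, though not by enough on every measure for a firm call.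

Now go on past the saddle and look at H8 and C4 again, each with its old and its new partner. 74% into the stretch of the path in which the bonds change, the electronic energy at B3LYP-D3(BJ)/def2-SVP in the gas phase stands at 33.8 kcal/mol above the complex of the two partners; C6-H8 is 1.10 Å long (bond order 0.86), C3-C4 is 1.89 Å long (0.74), H8-O8 is 1.65 Å long (0.08), C4-C2 is 2.17 Å long (0.13). At 74% of that stretch the path is not yet at its end: the energy there lies 50.4 kcal/mol above the minimum at the product end of the path. The calculation finds a reaction energy of -16.6 kcal/mol in electronic energy between the minima at the two ends of the path at B3LYP-D3(BJ)/def2-SVP in the gas phase. The blind forecast that the path would run in one stage holds: the path runs in one stage.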